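Start with the groups at the reacting atoms in `c1ccc([C:1](=[O:6])[N-:2][N+:5]#[C:3]c2ccco2)cc1>>c1ccc(-[c:1]2[o:6][c:3](-c3ccco3)[n:5][n:2]2)cc1`: a phenyl ring sits on C1, and a furan ring, joined through the carbon next to its oxygen, sits on C3. The step drawn here, read from left to right, is a ring closure of an N-acyl nitrile imine to a 1,3,4-oxadiazole.

What lies between those two groups? Read the reactant from the phenyl end. C1 is a carbonyl carbon, with a double bond to O6 and a single bond to N2. N2 carries a formal negative charge and is bonded to N5. N5 carries a formal positive charge and is joined to C3 by a triple bond. C3 has two neighbours as drawn, N5 and the furan ring, and it bears no hydrogen. The two formal charges stand on neighbouring nitrogens, and the molecule as a whole is neutral. The five atoms O6, C1, N2, N5 and C3 form an open chain, with O6 at one end and C3 at the other.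

Which bond is new? C3-O6 forms, and it joins the two ends of that chain. Does any bond break? None does; the other three changes are changes of order. C1-O6 drops to a single bond. N2-C1 rises to a double bond. C3-N5, a triple bond in the reactant, drops to a double bond.

What does the product have that the reactant lacks? It has a five-membered ring, in which O6 bridges C1 and C3 and the two nitrogens stand side by side, and it carries no formal charges. C1 still bears the phenyl ring, and C3 still bears the furan ring.

In this class one molecule passes through the saddle point; level, geometries and harmonic frequencies: B3LYP-D3(BJ)/def2-SVP; an ideal gas, 298.15 K, 1 atm; barriers count from the reactant at its lowest located minimum. From electronic to Gibbs free energy a barrier adds three changes: zero-point energy, thermal enthalpy, and entropy times minus the temperature. In electronic energy 5.9 kcal/mol, in free energy 6.7 kcal/mol: this reaction's correction comes to +0.8 kcal/mol. One molecule keeps its translation and nearly all its rotation: the entropy term alone comes to +1.8 kcal/mol. In the 97 reactions counted for this class the median correction is +0.8 kcal/mol, four in five from +0.4 kcal/mol to +1.4 kcal/mol; here it lies inside that range. Among these reactions a correction of +0.8 kcal/mol brought the electronic barrier to the one in free energy, within a margin of 0.6 kcal/mol, in at least four cases in five. 5.9 kcal/mol plus 0.8 kcal/mol makes 6.7 kcal/mol; computed: 6.7 kcal/mol; the gap, 0.0 kcal/mol, lies inside the margin.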